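In `c1(-c2c3c(ccc2)[cH:3][c:4]([O-:9])c([nH]3)=O)ccc(F)cc1.[CH3:2][Cl:8]>>c1cc(-c2cccc3c2[nH]c(=O)[c:4]([O:9][CH3:2])[cH:3]3)ccc1F.[Cl-:8]`, the bond O9-C2 has to form and the bond C2-Cl8 has to break. In kind, the step is a substitution of halide by an aryloxide. On the left side, O9 carries the formal negative charge and is bonded to C4 alone. C4 is also bonded to C3 and to the carbonyl carbon of the ring. C2 is a methyl carbon, bonded to three hydrogens and to Cl8. On the right side, C2 is bonded to three hydrogens and to O9, the ring system is neutral, and Cl8 is a chloride ion that carries the formal negative charge. The substrate consists of two fused rings of six atoms each. One ring holds the carbonyl group and a nitrogen bearing a hydrogen. The other is a benzene ring with a fluorophenyl group on the carbon next to the fusion carbon that holds the nitrogen. After C4, the atoms nearest O9 in the ring are C3 and the carbonyl carbon, each one bond from C4.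

Several questions are open. How long are O9-C2 and C2-Cl8 at the saddle, and do O9, C2 and Cl8 lie on a line there? How far has each bond changed? Does the change reach the ring bonds at C4? Which partner gives up electrons, and how high is the barrier?

As yardsticks for the two bonds, the computation returns a C2-Cl8 separation of 1.81 Å at the start of the path and O9-C2 at 1.42 Å at the end of the path. Between these two pictures lies the saddle point. The computed structure shows lengths of 1.93 Å for O9-C2 and 2.33 Å for C2-Cl8 at the saddle, with O9-C2-Cl8 at 175° in the transition state. For the extent of each change, GFN2-xTB supplied charges and Wiberg bond orders. The two reacting bonds stand at an O9-C2 bond order of 0.42 at the saddle and a C2-Cl8 bond order of 0.44. The bonds at C4 carry a C4-O9 bond order of 1.34 and a C3-C4 bond order of 1.46.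

Which way has charge moved between the two partners? The substrate has given up charge at the transition state, and the chloromethane has taken up charge at the transition state.

What remains is the height of the step. The origin of both geometries and energies is the neural network potential OrbMol v2. Here, gas-phase free energy (low modes after Grimme, at 298 K and 1 atm) is meant, counted from the complex of the two partners, save where noted. The step requires a barrier of 20.3 kcal/mol. The barrier belongs to a single starting conformer. The potential was fitted to ωB97M-V/def2-TZVPD.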